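Start from the drawing, `c1c[c:1]([B:8]2OCCO2)co1.C[C:4](=[O:7])[OH:3]>>c1c[cH:1]co1.C[C:4]([O:7][B:8]1OCCO1)=[O:3]`, and ask what comes to mind at once. The forecaster thought of one cyclic event: O7 would reach into the empty orbital on B8 while H3 would travel across to C1. As drawn, from left to right, this step is a protonolysis of a carbon-boron bond by a carboxylic acid through a six-membered ring. Partner A is `c1c[c:1]([B:8]2OCCO2)co1`, which bears C1 and B8, and partner B is `C[C:4](=[O:7])[OH:3]`, which bears O3, C4, H3 and O7.

Read the drawing with me before we go on. On the left of the arrow, B8 sits on C1 of the five-membered furan ring and carries a second five-membered ring, closed through two oxygens and two carbons. In the acid, C4 carries O7 as a double bond and O3 as a single bond, and H3 sits on O3. What has to change? Two bonds form, B8-O7 and C1-H3, and two break, B8-C1 and H3-O3. C4-O7 drops to a single bond and O3-C4 rises to a double bond. Which atoms make up the ring? Walk round it and you pass B8, O7, C4, O3, H3 and C1.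

What can you say about the barrier with only these structures in hand? The forecaster reasoned that nothing charged would have to separate. It argued that C1 would be a weakly basic target for the proton and that this ring carbon would have to rehybridize. Those costs should appear in the barrier. The forecaster expected the furan ring to help, because the lone pair on the ring oxygen should stabilize developing positive character, though it mistakenly placed that character at C1 rather than on the carbon between C1 and the ring oxygen. It reasoned that the two oxygens on B8 would donate into boron, and that this would slow the approach of O7 and raise the barrier a little. The forecaster judged that these effects would balance at a single figure for the barrier.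

And the transition state? The forecaster pictured the proton roughly midway between O3 and C1, with the new C1-H3 bond still stretched. It expected B8-C1 to be elongated from its normal length, since cleavage of that bond should trail the delivery of the proton. The forecaster concluded that the transition state would sit centrally along the path.

Now for the calculation. What follows is electronic energy at ωB97M-V/def2-TZVP on geometries from B3LYP-D3(BJ)/def2-SVP in the gas phase wherever nothing else is named, with each barrier counted from the separated molecules. Between the two sides of the arrow the calculation gives a -12.2 kcal/mol reaction energy in electronic energy between the separate, relaxed molecules of the two sides at ωB97M-V/def2-TZVP//B3LYP-D3(BJ)/def2-SVP in the gas phase. How high is the climb in between? The answer is a 19.1 kcal/mol barrier in electronic energy above the separated molecules at ωB97M-V/def2-TZVP//B3LYP-D3(BJ)/def2-SVP in the gas phase. The blind forecast of 28.0 kcal/mol for the barrier in electronic energy above the separated molecules at ωB97M-V/def2-TZVP//B3LYP-D3(BJ)/def2-SVP in the gas phase lies 8.9 kcal/mol over the calculated value.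

Look next inside the ring, beginning with the bond that receives the proton. The finished bond shows a C1-H3 distance of 1.09 Å at the product end of the path. Step back along the path and you meet a C1-H3 distance of 1.29 Å at the transition state. The forecast of 1.40 Å for C1-H3 is 0.11 Å longer than the calculated value.

What about the bond that breaks at the ring carbon? Its starting point is a B8-C1 distance of 1.55 Å at the reactant end of the path. The optimised structure at the top of the climb has a B8-C1 distance of 1.73 Å at the transition state. The forecast of 1.80 Å for B8-C1 is 0.07 Å longer than the calculated value and counts as a hit.

The other two reacting bonds complete the ring, with a B8-O7 distance of 1.54 Å and an H3-O3 distance of 1.34 Å.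

How has charge moved between the two molecules? By bond order is meant the Wiberg bond order in the IAO basis, by charge the IAO charge, at B3LYP-D3(BJ)/def2-SVP. Across the pair of molecules, the gap from the HOMO of partner A to the LUMO of partner B at B3LYP-D3(BJ)/def2-SVP, 6.5 eV, is smaller than the gap from the HOMO of partner B to the LUMO of partner A at B3LYP-D3(BJ)/def2-SVP, 7.4 eV. In the computed structure, partner A has taken up 0.10 e of charge at the transition state, and partner B has given up 0.10 e of charge at the transition state. Look at the oxygen that reaches boron: the calculation shows a charge of -0.47 e on O7 at the reactant end of the path and a charge of -0.37 e on O7 at the transition state.

How far has each bond come? B8-O7 stands at 70% of its change in bond order, and B8-C1 stands at 34% of its change in bond order. At the transition state, B8-C1 is less advanced than B8-O7. On the proton's side, C1-H3 stands at 48% of its change in bond order at the transition state, and H3-O3 stands at 60% of its change in bond order. Along the path H3-O3 and C1-H3 change together. The path has a single stage. The four forming and breaking bonds have made 53% of their change in bond order on average at the transition state, and the calculation adds a synchronicity of 0.85 at the transition state.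

Where on the path, then, does the saddle point stand? The blind forecast that the transition state would be central holds: the transition state is central.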